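`[CH:8]#[N+:5][S-:4].C[C:3]#[CH:6]`

A single hydrogen stands on C8 of the nitrile sulfide and a methyl group on C3 of propyne, with a terminal hydrogen on C6, in the reaction as drawn: `[CH:8]#[N+:5][S-:4].C[C:3]#[CH:6]>>C[c:3]1[cH:8][n:5][s:4][cH:6]1`. The nitrile sulfide is a three-atom chain: C8 is triple-bonded to N5, N5 carries a formal positive charge and is singly bonded to S4, and S4, at the other end, carries a formal negative charge and no substituent. In propyne, a triple bond joins the internal carbon C3 to the terminal carbon C6. The two ends of the chain, C8 and S4, each gain a partner from that triple bond. The labels in the product say which: C8 is bonded to C3, and S4 to C6. C8-C3 forms and S4-C6 forms in the same step, so a five-membered ring closes through C3, C8, N5, S4 and C6, an isothiazole. The methyl group therefore ends up on the ring carbon bonded to C8, and the hydrogen-bearing C6 ends up bonded to sulfur. Nitrogen stays joined to sulfur, and every atom of the two reactants reappears in the product. C8-N5 and C3-C6 are triple bonds in the reactants and ring bonds in the product, and the formal charges on N5 and S4 are absent from the product as drawn. How high is the saddle point between the complex of the two partners and this ring? Energies are electronic, at B3LYP-D3(BJ)/def2-SVP; the barrier is counted from the complex of the two partners; each number in a solvent rests on single points at the gas-phase geometries and is set against the gas phase; 0.5 kcal/mol or less counts as about the same. For the closure of C8-C3 and S4-C6, the calculation finds a barrier of 12.3 kcal/mol in the gas phase. The conductor-like model raises the barrier by 1.3 kcal/mol in acetonitrile and raises it by 0.7 kcal/mol in toluene. SMD raises the barrier by 1.4 kcal/mol in acetonitrile and raises it by 1.0 kcal/mol in toluene. The conductor-like model and SMD lie within 0.5 kcal/mol of each other in the barrier, for each solvent. C8 keeps its hydrogen and C3 its methyl group throughout the step. By charge is meant the IAO charge. The labelled atoms are the hydrogen-bearing carbon C8, the nitrogen N5 and the sulfur S4 of the nitrile sulfide, and the alkyne carbons C3 and C6 of propyne; C8-C3 and S4-C6 form at them, and C8-N5 and C3-C6 go from triple bonds to ring bonds. At the transition state the labelled atoms bear about as much charge, signs aside, as at the reactant end of the path. Take 100 steps computed alike whose labelled atoms bear about as much charge, signs aside, at the transition state: acetonitrile in the conductor-like model lowers the barrier in 51 of them, leaves it about the same in 33 and raises it in 16; this step is among the 16 with the higher barrier; in SMD acetonitrile raises this step's barrier.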